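What could the forecaster see? I list it. The two reactants, `[H]/N=[C:8](/C)[NH2:5]` and `N/[CH:4]=[CH:9]/N`. The product, `[H]/N=[C:8](/C)[C@@H:4](N)[CH:9](N)[NH2:5]`. The bonds that change. No energy, no length, no geometry of the saddle point.

I read the drawn structures myself. C8 carries a methyl group, an imine nitrogen and the amino nitrogen N5. C4 and C9 are the two carbons of the double bond in the other reactant, and each carries an amino group. In the product C8 is bonded to C4, and N5 sits on C9. I commit to the list. C8-C4 forms. N5-C9 forms. C8-N5 breaks. The double bond C9-C4 drops to a single bond. The reacting atoms C8, C4, C9 and N5 make a ring of four.

Now the forecaster's reasoning. The forecaster pictured a sigma bond adding across a pi bond inside that ring of four atoms. It reasoned that the orbitals could not overlap well at all four corners at once. It reasoned that the pi bond and the breaking sigma bond would have to be paid for before the new bonds repay the cost. The forecaster thought the amino groups on the alkene should help C4 attack C8, and that they could steady positive charge building at C9. The forecaster held that C8 would stay trigonal and would need little rehybridisation. It expected the amidine conjugation to be a loss when C8-N5 goes. From all this a high barrier was expected. The forecaster expected C8-N5 and N5-C9 to be stretched to similar degrees, and it guessed that the breaking one would be a little the shorter. The transition state was expected to be central.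

Now the calculation. I take geometry, then bond orders, then energy. The saddle point shows lengths of 1.68 Å for C8-C4 and 1.98 Å for N5-C9 and 1.58 Å for C8-N5 at the transition state. I need a convention before I weigh the bonds: bond orders are Wiberg bond orders in the IAO basis and charges are IAO charges, at B3LYP-D3(BJ)/def2-SVP on the data set's geometries. On how far each has come: C8-C4 has made 77% of its change in bond order at the transition state, and N5-C9 has made 44% of its change in bond order. For the breaking bond, C8-N5 has made 33% of its change in bond order. I hold the new carbon-carbon bond against the new carbon-nitrogen bond: the bond order of C8-C4 at the transition state, 0.74, is larger than that of N5-C9, 0.45. And overall, on average the three forming and breaking bonds stand at 51% of their change in bond order at the transition state.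

Next, the energies, and a convention for them: barriers are counted from the separate reactants, each as the data set optimised it on its own; unless something else is named they are given in electronic energy, in the gas phase, at B3LYP-D3/TZVP. The energies are the RGD1 data set's own, at B3LYP-D3/TZVP; the set assigned the saddle point to this reaction with a trained classifier and reports no path followed from it at a DFT level; bond orders and charges are ours, at B3LYP-D3(BJ)/def2-SVP on the data set's geometries. The calculation gives a 44.6 kcal/mol barrier in electronic energy at B3LYP-D3/TZVP in the gas phase (above the separate reactants, each as the data set optimised it on its own). For the two sides it gives a reaction energy of -15.6 kcal/mol in electronic energy at B3LYP-D3/TZVP in the gas phase (between the molecules of the two sides, each as the data set optimised it on its own). The way back has a reverse barrier of 60.2 kcal/mol in electronic energy at B3LYP-D3/TZVP in the gas phase (above the product as the data set optimised it on its own).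

Now the verdicts, one at a time. On the height: the blind forecast of 48.0 kcal/mol for the barrier in electronic energy at B3LYP-D3/TZVP in the gas phase (above the separate reactants, each as the data set optimised it on its own) came out 3.4 kcal/mol too high. On the character of the saddle point: the blind forecast that the transition state would be central holds: the saddle point is central. On the new bond to nitrogen: the blind forecast of 2.05 Å for N5-C9 at the transition state came out 0.07 Å too long, which counts as a hit. On the bond that breaks: the forecast of 1.95 Å for C8-N5 came out 0.37 Å too long.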